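The bonds to be made and the double bonds to be lost are read from the reaction as drawn, `CC(=O)/[CH:3]=[N+:5](/C)[O-:4].N#CC[CH:7]=[CH2:1]>>CC(=O)[C@@H:3]1[N:5](C)[O:4][C@H:7](CC#N)[CH2:1]1`. The step drawn here, read from left to right, is a 1,3-dipolar cycloaddition of a nitrone to an alkene. The nitrone contributes the atoms C3, N5 and O4. C3 bears one hydrogen and an acetyl group and is joined to N5 by a double bond. N5 bears a methyl group and a formal positive charge, and O4, singly bonded to N5, bears a formal negative charge. The alkene is a terminal nitrile: C1 is its methylene end, and C7 bears one hydrogen and a cyanomethyl group. Two bonds form: C3-C1 joins the acetyl-bearing carbon of the nitrone to the methylene end, and O4-C7 joins the nitrone oxygen to the substituted alkene carbon. C3-N5 drops to a single bond, and C1-C7 drops to a single bond. The product is an isoxazolidine, a ring of five atoms with no formal charge on N5 or O4. In it, C3 and C7 are stereocentres, each drawn with a defined configuration. One level serves throughout, B3LYP-D3(BJ)/def2-SVP, and the energies are electronic; the structures are the gas-phase ones throughout, and a solvent model is laid on them in single-point calculations; as its zero a barrier has the separated molecules. For this step the calculation gives a barrier of 10.1 kcal/mol in a conductor-like polarizable continuum model of acetonitrile and of 9.8 kcal/mol in the SMD (solvation model based on density) continuum model of acetonitrile; the shift with the change of model is -0.3 kcal/mol. With 513 steps of this class counted, the median of the shifts is -0.6 kcal/mol, and -1.0 kcal/mol to -0.1 kcal/mol is the span of eight in ten; this step is one of the counted; it lies within that span. Where a further step of this class comes in, take 0.6 kcal/mol off the value in the conductor-like model of acetonitrile, and the result estimates that step's barrier in the SMD model of acetonitrile; the margin on that is 0.5 kcal/mol, the farthest that the span runs from its median; the margin speaks of the shift alone and leaves open whether either model is right; the margin of this class is larger than half of its median shift (0.5 kcal/mol against 0.6 kcal/mol): in eight of ten counted steps the barrier shifts the same way, by -1.0 kcal/mol at one end and -0.1 kcal/mol at the other. On the present step 10.1 kcal/mol less 0.6 kcal/mol comes out at 9.5 kcal/mol; the barrier computed in the SMD model of acetonitrile is 9.8 kcal/mol; the two lie 0.3 kcal/mol apart, inside the margin; with nothing taken off the gap would be the same, 0.3 kcal/mol.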